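Look at what sits on each atom of the ring in this reaction: `C[N:8]1[C:3](=O)[CH2:9][C@:5]1(C)c1cccc(F)c1>>C[N:8]=[C:3]=O.C[C:5](c1cccc(F)c1)=[CH2:9]`. The ring has four atoms. N8 carries a methyl group, C3 next to it carries the carbonyl oxygen, C9 is a plain methylene, and C5 carries a methyl group and a fluorophenyl group. Which bonds have to change to reach the right-hand side? C9-C3 breaks and C5-N8 breaks, and the ring opens into two molecules. N8-C3 rises to a double bond, and C9-C5 rises to a double bond. The step drawn here, read from left to right, is a [2+2] cycloreversion of a beta-lactam to an alkene and an isocyanate.

The saddle point and the minima on both sides were optimised at B3LYP-D3(BJ)/def2-SVP, and you will meet every other level as a single point on those geometries. Two questions stand open. How high is the barrier at each level? And what does the reaction energy come to at each?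

Unless something else is named, an energy here is an electronic energy at B3LYP-D3(BJ)/def2-SVP in the gas phase and a barrier is counted from the reactant at its lowest located minimum. Start with the optimised structures themselves, where the calculation gives a barrier of 46.2 kcal/mol above the reactant at its lowest located minimum, in electronic energy at B3LYP-D3(BJ)/def2-SVP in the gas phase. Across the whole step you get a reaction energy that comes to 18.1 kcal/mol between the separate, relaxed molecules of the two sides, in electronic energy at B3LYP-D3(BJ)/def2-SVP in the gas phase.

Now take the levels one by one. What do you get from B3LYP/def2-SVP on those geometries? You get a barrier of 45.6 kcal/mol above the reactant at its lowest located minimum, in electronic energy at B3LYP/def2-SVP//B3LYP-D3(BJ)/def2-SVP in the gas phase. For the two sides you read a reaction energy that comes to 10.6 kcal/mol between the separate, relaxed molecules of the two sides, in electronic energy at B3LYP/def2-SVP//B3LYP-D3(BJ)/def2-SVP in the gas phase. Going from B3LYP-D3(BJ)/def2-SVP to B3LYP/def2-SVP//B3LYP-D3(BJ)/def2-SVP, in electronic energy in the gas phase, moves the barrier, counted from the reactant at its lowest located minimum, by 0.6 kcal/mol: the two values count as about the same.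

Turn to another functional, PBE0-D3(BJ)/def2-SVP. The saddle point now comes out with a barrier of 52.8 kcal/mol above the reactant at its lowest located minimum, in electronic energy at PBE0-D3(BJ)/def2-SVP//B3LYP-D3(BJ)/def2-SVP in the gas phase. Its companion for the two sides is a reaction energy that comes to 26.7 kcal/mol between the separate, relaxed molecules of the two sides, in electronic energy at PBE0-D3(BJ)/def2-SVP//B3LYP-D3(BJ)/def2-SVP in the gas phase. Going from B3LYP-D3(BJ)/def2-SVP to PBE0-D3(BJ)/def2-SVP//B3LYP-D3(BJ)/def2-SVP, in electronic energy in the gas phase, raises the barrier, counted from the reactant at its lowest located minimum, by 6.6 kcal/mol.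

What about PBE0-D3(BJ)/def2-TZVP, with its other basis set? Here you find a barrier of 48.4 kcal/mol above the reactant at its lowest located minimum, in electronic energy at PBE0-D3(BJ)/def2-TZVP//B3LYP-D3(BJ)/def2-SVP in the gas phase. The two sides stand at a reaction energy that comes to 21.0 kcal/mol between the separate, relaxed molecules of the two sides, in electronic energy at PBE0-D3(BJ)/def2-TZVP//B3LYP-D3(BJ)/def2-SVP in the gas phase. Going from B3LYP-D3(BJ)/def2-SVP to PBE0-D3(BJ)/def2-TZVP//B3LYP-D3(BJ)/def2-SVP, in electronic energy in the gas phase, raises the barrier, counted from the reactant at its lowest located minimum, by 2.2 kcal/mol.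

One level remains, ωB97X-D/def2-TZVP. It yields a barrier of 52.4 kcal/mol above the reactant at its lowest located minimum, in electronic energy at ωB97X-D/def2-TZVP//B3LYP-D3(BJ)/def2-SVP in the gas phase. For the two sides it yields a reaction energy that comes to 18.4 kcal/mol between the separate, relaxed molecules of the two sides, in electronic energy at ωB97X-D/def2-TZVP//B3LYP-D3(BJ)/def2-SVP in the gas phase. Going from B3LYP-D3(BJ)/def2-SVP to ωB97X-D/def2-TZVP//B3LYP-D3(BJ)/def2-SVP, in electronic energy in the gas phase, raises the barrier, counted from the reactant at its lowest located minimum, by 6.2 kcal/mol.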